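The open chain `[H]/[N:5]=[C:8](\O)[N:9]=[C:4](N)N` has two carbon centres joined through N9. C4 carries two amino groups and is drawn with a double bond to N9. C8 carries a hydroxyl group, a single bond to N9 and a double bond to N5, and N5 bears one hydrogen.

What has to happen for the product `N[C:4]1(N)[N:9]=[C:8](O)[NH:5]1` to arise? N5 and C4 stand at the two ends of the sequence N5, C8, N9, C4, and a bond between them closes a ring. C4-N5 forms. C4-N9 drops to a single bond, C8-N9 rises to a double bond, and C8-N5 drops to a single bond. Both amino groups stay on C4, the hydroxyl group stays on C8, and the hydrogen stays on N5.

What does the saddle point look like? The reacting atoms form a ring of four atoms there. Its geometry, like that of the minima on both sides, was optimised at B3LYP-D3(BJ)/def2-SVP; the other levels are single points on these geometries.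

How high is the climb to this ring closure, and how does the answer depend on the level that is asked? A convention comes before any energy: unless something else is named, an energy here is an electronic energy at B3LYP-D3(BJ)/def2-SVP in the gas phase, and a barrier is counted from the minimum at the reactant end of the path.

What does it do to the barrier when the dispersion term is left out of the level's name and the basis set is kept? The calculation finds that, in electronic energy in the gas phase, the change from B3LYP-D3(BJ)/def2-SVP to B3LYP/def2-SVP//B3LYP-D3(BJ)/def2-SVP moves the barrier, counted from the minimum at the reactant end of the path, by 0.2 kcal/mol, which counts as about the same.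

And what does the step to the other level do? Here, in electronic energy in the gas phase, the change from B3LYP-D3(BJ)/def2-SVP to M06-2X/def2-TZVP//B3LYP-D3(BJ)/def2-SVP lowers the barrier, counted from the minimum at the reactant end of the path, by 3.1 kcal/mol.

With the shifts told, where do the barriers themselves stand? In the same order of levels, with the saddle point and the minima on both sides kept as optimised at B3LYP-D3(BJ)/def2-SVP, the barrier in electronic energy above the minimum at the reactant end of the path in the gas phase comes to 46.4 kcal/mol at B3LYP-D3(BJ)/def2-SVP, 46.2 kcal/mol at B3LYP/def2-SVP and 43.3 kcal/mol at M06-2X/def2-TZVP.

What remains is the energy of the four-membered ring product against the open chain. At the geometry's own level the computed value is a 45.1 kcal/mol reaction energy in electronic energy between the minima at the two ends of the path at B3LYP-D3(BJ)/def2-SVP in the gas phase. The next level gives a 45.1 kcal/mol reaction energy in electronic energy between the minima at the two ends of the path at B3LYP/def2-SVP//B3LYP-D3(BJ)/def2-SVP in the gas phase. The third returns a 39.9 kcal/mol reaction energy in electronic energy between the minima at the two ends of the path at M06-2X/def2-TZVP//B3LYP-D3(BJ)/def2-SVP in the gas phase.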